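`C1COC(/[CH:5]=[CH:4]\[CH2:9][N:2]=[N+:1]=[N-:8])O1`

Groups on the drawing, for my own later use: the azide group sits on the methylene carbon C9, and the acetal carbon of a dioxolane ring sits on the alkene carbon C5, in `C1COC(/[CH:5]=[CH:4]\[CH2:9][N:2]=[N+:1]=[N-:8])O1>>C1COC([C@@H:5]([N:8]=[N+:1]=[N-:2])[CH:4]=[CH2:9])O1`. As drawn, from left to right, this step is a [3,3]-sigmatropic shift of an allylic azide (Winstein rearrangement). The dioxolane is a five-membered ring with two oxygens, and the alkene is drawn cis, with C4 joining C5 to C9. In the reactant, N2 is the azide nitrogen bonded to C9, N1 is the central nitrogen with the formal plus charge, and N8 is the terminal nitrogen with the formal minus charge. N8-C5 forms and N2-C9 breaks. C9-C4 rises to a double bond and C4-C5 drops to a single bond. In the product, the azide group is bonded to C5 through N8, and N2 is the terminal nitrogen with the formal minus charge. C9 is the terminal methylene of a vinyl group on C5. C5 bears hydrogen, N8, C4 and the acetal carbon, four different groups, and it is drawn as a stereocentre with one configuration. A barrier is counted from the reactant at its lowest located minimum; every barrier here is an electronic energy at B3LYP-D3(BJ)/def2-SVP; the structures are the gas-phase ones throughout, and a solvent model is laid on them in single-point calculations. From the gas phase to a conductor-like polarizable continuum model of acetonitrile this step's barrier goes from 25.5 kcal/mol to 23.8 kcal/mol, and the shift is -1.7 kcal/mol. Across the 140 steps counted in this class, the shifts centre on a median of -1.7 kcal/mol, with eight of ten inside -2.6 kcal/mol to -0.7 kcal/mol; this step belongs to those counted and lies within that span. Where a further step of this class comes in, its barrier in the gas phase less 1.7 kcal/mol stands for the one in the conductor-like model of acetonitrile, plus or minus 1.0 kcal/mol, the span's greatest distance from the median; the margin is as wide as the shift scatters in the class and says nothing of a model's accuracy; the margin of this class is larger than half of its median shift (1.0 kcal/mol against 1.7 kcal/mol): in eight of ten counted steps the barrier shifts the same way, by -2.6 kcal/mol at one end and -0.7 kcal/mol at the other. For the step at hand, 25.5 kcal/mol less 1.7 kcal/mol gives 23.8 kcal/mol, the very value computed in the conductor-like model of acetonitrile, to the tenth; without the 1.7 kcal/mol of the rule the gap is 1.7 kcal/mol.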